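`C=[C:7]=[C:3](N)[C:5](C)(O)[OH:9]`

Student: How far does the barrier of this hydroxyl shift differ from one level of theory to the next?

Tutor: Begin with the ring of atoms in which the bonds change. At the saddle point the reacting atoms C7, C3, C5 and O9 form a ring of four atoms. Here is the whole step: `C=[C:7]=[C:3](N)[C:5](C)(O)[OH:9]>>C=[C:7]([OH:9])/[C:3](N)=[C:5](\C)O`. In the reactant `C=[C:7]=[C:3](N)[C:5](C)(O)[OH:9]`, C5 carries a methyl group and two hydroxyl groups, and O9 is the oxygen of one of them. C3 bears the amino group and is joined to C5 on one side and to the allene carbon C7 on the other. The hydroxyl group moves across. C5-O9 breaks. C7-O9 forms. C3-C7 drops to a single bond, and C3-C5 rises to a double bond. What results is `C=[C:7]([OH:9])/[C:3](N)=[C:5](\C)O`, with the hydroxyl group now on C7.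

The saddle point and the minima on both sides of it were optimised at B3LYP-D3(BJ)/def2-SVP in the gas phase; every other level is a single point on those geometries. How high is the climb for a hydroxyl group that crosses in this way, and what does each level make of it? One convention is needed beforehand: unless something else is named, an energy here is an electronic energy at B3LYP-D3(BJ)/def2-SVP in the gas phase, and a barrier is counted from the minimum at the reactant end of the path.

For the barriers, with the saddle point and the minima on both sides kept as optimised at B3LYP-D3(BJ)/def2-SVP, the barrier in electronic energy above the minimum at the reactant end of the path in the gas phase comes to 51.1 kcal/mol at B3LYP-D3(BJ)/def2-SVP, 51.3 kcal/mol at B3LYP/def2-SVP and 58.5 kcal/mol at M06-2X/def2-TZVP.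

The reaction energies have their own place. The geometry's own level gives a reaction energy in electronic energy between the minima at the two ends of the path at B3LYP-D3(BJ)/def2-SVP in the gas phase that comes to -22.0 kcal/mol. The next set of single points yields a reaction energy in electronic energy between the minima at the two ends of the path at B3LYP/def2-SVP//B3LYP-D3(BJ)/def2-SVP in the gas phase that comes to -21.6 kcal/mol. The remaining level has a reaction energy in electronic energy between the minima at the two ends of the path at M06-2X/def2-TZVP//B3LYP-D3(BJ)/def2-SVP in the gas phase that comes to -17.3 kcal/mol.

Now the shifts of the barrier against the geometry's own level, in the same order of levels. In electronic energy in the gas phase, the change from B3LYP-D3(BJ)/def2-SVP to B3LYP/def2-SVP//B3LYP-D3(BJ)/def2-SVP moves the barrier, counted from the minimum at the reactant end of the path, by 0.2 kcal/mol, which counts as about the same. In electronic energy in the gas phase, the change from B3LYP-D3(BJ)/def2-SVP to M06-2X/def2-TZVP//B3LYP-D3(BJ)/def2-SVP raises the barrier, counted from the minimum at the reactant end of the path, by 7.4 kcal/mol.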